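The groups at the reacting atoms can be read straight off the drawing: `N[NH:5][CH2:3]CCO>>N/[N:5]=[CH:3]/CCO.[H][H]`. The steps classed with this one are steps that start from one molecule, taken from two public data sets and computed anew; they share one pattern of bonds with it: a hydrogen-hydrogen bond forms, a carbon-hydrogen bond breaks, a hydrogen-nitrogen bond breaks and a carbon-nitrogen single bond becomes a double bond. Membership goes by the changing bonds and by which of them share an atom, not by what else the molecule bears; the largest member has 8 non-hydrogen atoms.

The reactant `N[NH:5][CH2:3]CCO` is a neutral hydrazine with one carbon chain on it. N5 carries three things: a terminal amino group, the hydrogen H5 and the carbon C3. C3 is a methylene carbon, and it carries H3, a second hydrogen with no label, N5, and a two-carbon arm that ends in a hydroxyl group. The two hydrogens in play stand on directly bonded atoms, H3 on C3 and H5 on N5.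

The C3-H3 bond and the N5-H5 bond break, and the H3-H5 bond forms. At the saddle point, H3, C3, N5 and H5 form a ring of four atoms. C3-N5 rises to a double bond. One molecule gives two: dihydrogen, `[H][H]`, and the hydrazone `N/[N:5]=[CH:3]/CCO`. New in the hydrazone is the double bond between C3 and N5, with the amino group and the arm drawn on opposite sides of it. C3 now bears one hydrogen and the arm, and N5 bears the amino group and no hydrogen.

One level throughout, B3LYP-D3(BJ)/def2-SVP, geometries and harmonic frequencies included; 298.15 K, an ideal gas at 1 atm; in this class one molecule passes through the saddle point; each barrier is taken from the minimum at the reactant end of the path. To the electronic barrier are added the changes in zero-point energy and thermal enthalpy and the entropy term, which is minus the temperature times the change in entropy. The electronic barrier of this step, 98.1 kcal/mol, becomes 91.0 kcal/mol in free energy: the correction amounts to -7.1 kcal/mol. The entropy term alone comes to -0.5 kcal/mol: a single molecule keeps its translation and nearly all its rotation on the way to the saddle point. 50 steps of the class are counted: their median correction is -7.0 kcal/mol, and four of five run from -8.6 kcal/mol to -6.2 kcal/mol; this step's correction lies inside that range. For a further step of the class: its electronic barrier less 7.0 kcal/mol, margin 1.6 kcal/mol: enough in at least four of five counted steps. On this step the rule predicts 91.1 kcal/mol, the calculation finds 91.0 kcal/mol, 0.1 kcal/mol away, inside the margin.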